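`C[C:6]1=[C:4](Oc2ccccc2)[CH2:8][CH:3]=[CH:1][CH2:5]1`

Notes to self on this step. C8 and C5 are the reacting carbons, both ring methylene carbons: C8 sits next to C4, which carries a phenoxy group, and C5 sits next to C6, which carries a methyl group. Drawn out: `C[C:6]1=[C:4](Oc2ccccc2)[CH2:8][CH:3]=[CH:1][CH2:5]1>>C[c:6]1[c:4](Oc2ccccc2)[cH:8][cH:3][cH:1][cH:5]1.[H][H]`. The step drawn here, read from left to right, is a loss of dihydrogen from a cyclohexa-1,4-diene to an arene. The left side is one molecule, built on a ring of six carbons. Its double bonds are C4-C6 and C1-C3, and C8 and C5 stand between them, across the ring from each other. Apart from its two hydrogens, C8 is bonded to ring carbons C4 and C3, and C5 is bonded to ring carbons C6 and C1. The right side is two molecules: dihydrogen and a diaryl ether, with the methyl and phenoxy groups on neighbouring carbons of a benzene ring. The new bond is H8-H5, made from one hydrogen of each methylene carbon. H8-C8 and C5-H5 are gone, leaving C8 and C5 with one hydrogen each. C8-C4, C8-C3, C6-C5 and C5-C1 are drawn single on the left and aromatic on the right, while C4-C6 and C1-C3 are drawn double on the left and aromatic on the right. Neither side carries a formal charge. The two levels differ in how the energy is computed, not in the structures: the geometries are those of B3LYP-D3(BJ)/def2-SVP; the comparison is of electronic energies in the gas phase; each reaction energy is taken between the separate, relaxed molecules of the two sides. For this step the calculation gives a reaction energy of -1.3 kcal/mol at B3LYP/def2-SVP and of 0.3 kcal/mol at B3LYP-D3(BJ)/def2-SVP; that is a shift of +1.6 kcal/mol; so the reaction energy changes sign with the level. Within the class, over 117 counted steps, the shift has a median of +1.3 kcal/mol, eight of ten from +1.2 kcal/mol to +1.9 kcal/mol; among those counted, this step lies inside that span. For a further step in this class, add 1.3 kcal/mol to its reaction energy at B3LYP/def2-SVP to estimate the one at B3LYP-D3(BJ)/def2-SVP, give or take 0.6 kcal/mol, as far as that span reaches from the median; such a margin covers the move from one level to the other and says nothing of the error left at the second. On this step: -1.3 kcal/mol plus 1.3 kcal/mol gives 0.0 kcal/mol, where B3LYP-D3(BJ)/def2-SVP gives 0.3 kcal/mol; the difference, 0.3 kcal/mol, is inside the margin.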